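`Clc1ccc([C:1](CCn2cnc3c(Cl)ncnc32)=[O:5])c(Cl)c1.[RuH:6]<-1<-2<-3<-4<-56(<-[NH:3](CC[O]6)C)<-[cH]6[cH]1[cH]2[cH]5[cH]4[cH]36`

Begin with the organic partner, a ketone: its carbonyl carbon C1 is bonded to O5, to a dichlorophenyl ring and to a chain that ends in a chloropurine. You can follow the whole step here: `Clc1ccc([C:1](CCn2cnc3c(Cl)ncnc32)=[O:5])c(Cl)c1.[RuH:6]<-1<-2<-3<-4<-56(<-[NH:3](CC[O]6)C)<-[cH]6[cH]1[cH]2[cH]5[cH]4[cH]36>>Clc1ccc([C@H:1](CCn2cnc3c(Cl)ncnc32)[OH:5])c(Cl)c1.[Ru:6]<-1<-2<-3<-4<-56([O]CC[N:3]6C)<-[cH]6[cH]5[cH]4[cH]1[cH]2[cH]36`. An arrow in the drawing marks a ligand atom that lends electrons to the metal, and arrows from neighbouring carbons stand together for one side-on hold. What sits on the metal? The ligands on Ru6 at the start include benzene and an amino alkoxide, and Ru6 also holds the hydrogen H6, while N3 holds H3. At the start and at the end the two molecules lie together as one complex. What happens here is the reduction of a carbonyl group by a ruthenium hydride and the amine bound beside it. As drawn, C1-H6 and O5-H3 form, and Ru6-H6 and N3-H3 break. The source of the geometries and energies is OrbMol v2, a neural network potential. In the arrangement computed, the aromatic ring on C1 points away from the ring ligand of Ru6.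

The forecaster saw the structures, the type of step, the method and a remark on the start, but no number. The forecaster read the start as a saturated metal hydride, with the carbonyl already held and polarised by the hydrogen on nitrogen, and it expected one concerted but asynchronous move, the hydride going first and H3 following late or just after the saddle point. It judged the benzene ring a spectator and reasoned that the alkoxide arm, a strong donor, made the hydride more nucleophilic and would support the electron-poor metal left behind. It reasoned that the dichlorophenyl group made C1 more electrophilic and that the ortho chlorine twisted that ring out of conjugation with the carbonyl, both effects favouring an early, low saddle point, while it gave the distant purine-bearing chain little weight. It expected a modest barrier, counted from a hydrogen-bonded minimum with no charge separation to pay for. It judged that the gain from reducing the carbonyl roughly cancelled the cost of taking hydrogen from the metal-amine unit, and, with the alcohol's hydrogen bond to the amido nitrogen helping the product side, it predicted a step slightly uphill. It expected Ru6-H6 to be only somewhat stretched and C1-H6 to remain long at the saddle point, the mark of an early hydride transfer.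

OrbMol v2 imitates ωB97M-V/def2-TZVPD; a small network taught at that level on like steps corrected its electronic energies. How high is the barrier? Gas-phase electronic energy is meant, counted from the starting form. The step passes through a saddle point 9.2 kcal/mol above the start. The barrier is counted from one arrangement and conformer of the partners, and a lower one may exist. The guess of 7.0 kcal/mol for the barrier ended up 2.2 kcal/mol too low. What about the overall energy? The end lies 3.2 kcal/mol below the start, and that leaves 12.4 kcal/mol for the reverse step. On end minus start the forecaster gave 1.0 kcal/mol, which is 4.2 kcal/mol too high. The electronic energies hold no zero-point energy, and a hydrogen moves in this step.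

Now look at the geometry you get at the top. What is moving there? At this saddle point the hydride is the atom that moves, and the proton stays on nitrogen. At the transition state C1-H6 is 1.53 Å, and at the saddle point Ru6-H6 measures 1.70 Å. N3-H3 is 1.03 Å at the saddle, and O5-H3 is 1.74 Å in the transition state. O5-C1 is 1.25 Å at the saddle, and at the saddle point Ru6-N3 reads 2.15 Å. The angle Ru6-H6-C1 measures 151° at the saddle point, and at the saddle point the angle N3-H3-O5 comes to 160°. The forecast of 1.58 Å for C1-H6 in the transition structure lay 0.05 Å too long, and the guess of 1.72 Å for Ru6-H6 at the saddle came out 0.02 Å too long. What stays open for you? No bond lengths are given for the start and the end, as too few were checked. A stop on the way, at an ion pair in which only the hydride has moved, is not ruled out by this method, and it would mean a second saddle point.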